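`COC/[CH:2]=[CH:8]/[CH:6]=[CH2:1].O=C/[CH:5]=[CH:7]/Cl`

Two carbon-carbon bonds have to be made in this step: C1-C7 forms and C2-C5 forms. No bond of the drawn structures breaks outright. Within the diene `COC/[CH:2]=[CH:8]/[CH:6]=[CH2:1]`, C1-C6 drops to a single bond and C8-C2 drops to a single bond, while C6-C8 rises to a double bond. Within its partner `O=C/[CH:5]=[CH:7]/Cl`, C7-C5 drops to a single bond. C2 carries the methoxymethyl group, C5 the aldehyde group and C7 the chlorine atom, so the product `COC[C@H:2]1[CH:8]=[CH:6][CH2:1][C@@H:7](Cl)[C@@H:5]1C=O` is a cyclohexene with three substituted ring carbons side by side, C2, C5 and C7.

At the saddle point the reacting atoms form a ring of six atoms, with the diene s-cis and the approach exo. This structure, like the minima on both sides of it, was optimised at B3LYP-D3(BJ)/def2-SVP in the gas phase. Every other level discussed below is a single point on those same structures.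

That leaves the questions this case is meant to illustrate. How high is the barrier at the level that supplied the geometries? What do the other levels make of the same stationary points, and which way does each one shift the number? What does each give for the energy of the reaction itself?

A convention is needed before any energy is quoted: what follows is electronic energy at B3LYP-D3(BJ)/def2-SVP in the gas phase wherever nothing else is named, with each barrier counted from the separated molecules. The geometry's own level yields a barrier in electronic energy above the separated molecules at B3LYP-D3(BJ)/def2-SVP in the gas phase that comes to 10.6 kcal/mol. For the ring closure as a whole the same treatment gives a reaction energy of -46.2 kcal/mol in electronic energy between the separate, relaxed molecules of the two sides at B3LYP-D3(BJ)/def2-SVP in the gas phase.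

The next level keeps the basis set and changes the functional. Here the calculation finds a barrier in electronic energy above the separated molecules at PBE0-D3(BJ)/def2-SVP//B3LYP-D3(BJ)/def2-SVP in the gas phase that comes to 9.3 kcal/mol. Stated as a difference, going from B3LYP-D3(BJ)/def2-SVP to PBE0-D3(BJ)/def2-SVP//B3LYP-D3(BJ)/def2-SVP, in electronic energy in the gas phase, lowers the barrier, counted from the separated molecules, by 1.3 kcal/mol. The accompanying value for the two sides of the equation is a reaction energy of -55.5 kcal/mol in electronic energy between the separate, relaxed molecules of the two sides at PBE0-D3(BJ)/def2-SVP//B3LYP-D3(BJ)/def2-SVP in the gas phase.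

The third level differs from the geometry's own in both functional and basis set. It assigns the saddle point a barrier in electronic energy above the separated molecules at ωB97M-V/def2-TZVP//B3LYP-D3(BJ)/def2-SVP in the gas phase that comes to 17.9 kcal/mol. For the reaction it returns a reaction energy of -47.8 kcal/mol in electronic energy between the separate, relaxed molecules of the two sides at ωB97M-V/def2-TZVP//B3LYP-D3(BJ)/def2-SVP in the gas phase. Against the level of the geometries, going from B3LYP-D3(BJ)/def2-SVP to ωB97M-V/def2-TZVP//B3LYP-D3(BJ)/def2-SVP, in electronic energy in the gas phase, raises the barrier, counted from the separated molecules, by 7.3 kcal/mol.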